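`COC(=O)O[C:1](=[CH2:9])[CH-:8][N+:3]#[C:4]C>>COC(=O)O[C:1]1=[CH:8][N:3]=[C:4](C)[CH2:9]1`

`C[Si](C)(C)[C:1](=[CH2:9])[CH-:8][N+:3]#[C:4]C>>C[Si](C)(C)[C:1]1=[CH:8][N:3]=[C:4](C)[CH2:9]1`

Read from left to right, both reactions drawn here are of one class: each is a 1,5-electrocyclisation of a C-vinyl nitrile ylide.

What stays the same in both reactions is the working chain of five atoms. A methyl group sits on C4, and C4 is triply bonded to N3, which carries the plus charge. N3 is joined to C8, which has one hydrogen and carries the minus charge. C8 is joined to C1, and C1 is doubly bonded to the methylene carbon C9. As a synthetic chemist I read this as a ring closure between the two ends of that chain: the new bond C4-C9 forms. In the same step, C1-C9 drops to a single bond, C8-C1 rises to a double bond, and the triple bond C4-N3 becomes a double bond. As drawn, no bond breaks outright. The one change sits on C1: the methoxycarbonyloxy member has its group attached there through oxygen, and the trimethylsilyl member has its group attached there through silicon. C1 forms no new bond itself, but it stands directly next to C9, one of the two atoms that join. Each product is an uncharged five-membered ring of C1, C8, N3, C4 and C9, with the group still on C1 and the methyl group still on C4.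

For either member a barrier is the height above the reactant at its lowest located minimum; a gap is called only where it is larger than 1.0 kcal/mol; every barrier below is an electronic energy in the gas phase; both levels use one set of geometries, optimised at B3LYP-D3(BJ)/def2-SVP.

The barriers at B3LYP/def2-SVP are 14.5 kcal/mol for the methoxycarbonyloxy member and 12.8 kcal/mol for the trimethylsilyl member: the two lie 1.7 kcal/mol apart, and the trimethylsilyl member has the lower barrier.

For the methoxycarbonyloxy member the barrier at B3LYP-D3(BJ)/def2-SVP is 14.3 kcal/mol, for the trimethylsilyl member it is 13.4 kcal/mol; at 0.9 kcal/mol apart the two are too close to call.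

Set against B3LYP/def2-SVP, B3LYP-D3(BJ)/def2-SVP moves the methoxycarbonyloxy member's barrier by -0.2 kcal/mol and the trimethylsilyl member's by +0.6 kcal/mol; with its sign, as the trimethylsilyl member's barrier less the methoxycarbonyloxy member's, the gap reads -1.7 kcal/mol and then -0.9 kcal/mol: a move of 0.8 kcal/mol.

Taking the counted pairs of the class together, 112 pairs of 98 reactions, barriers move by 1.1 kcal/mol in the median, gaps by 0.4 kcal/mol, each taken without its sign; in eight of ten pairs the gap moves by 0.8 kcal/mol at most; counted over the 61 pairs whose gap is called at B3LYP/def2-SVP: the same order at B3LYP-D3(BJ)/def2-SVP in 47, the other order in none, too close to call in 14; this pair is among those counted.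

For a further pair of this class, what the gap is at B3LYP/def2-SVP serves as the estimate at B3LYP-D3(BJ)/def2-SVP, and eight of ten stay within 0.8 kcal/mol of that; the barriers themselves move at least twice as far: 1.1 kcal/mol in the median against 0.4 kcal/mol; none of these numbers says how accurate either level is.

The gap of this pair moves by 0.8 kcal/mol, which lies within the 0.8 kcal/mol that covers eight cases of ten; the trimethylsilyl member has the lower barrier at B3LYP/def2-SVP; at B3LYP-D3(BJ)/def2-SVP the two are too close to call.

How often such an estimate holds was counted on some computed cases of the class; for further cases it may hold less often.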